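Student: Which number is the barrier of this step, when one saddle point can be quoted in so many ways?

Tutor: Start at the reacting atoms of `C[CH:4]=[N+:5]=[N-:3].c1cc(C[C:1]#[CH:8])co1>>C[C@@H:4]1[N:5]=[N:3][C:1](Cc2ccoc2)=[CH:8]1`. C4 carries a methyl group and a hydrogen and is bonded to N5, with N3 at the end of the diazo group. On the alkyne, C8 carries a hydrogen, and C1 carries a methylene group joined to a furan ring. Two new bonds form, C4-C8 and N3-C1. C4-N5 drops to a single bond, and C1-C8 drops from a triple to a double bond. The drawn product has a ring of five atoms.

The step drawn here, read from left to right, is a 1,3-dipolar cycloaddition of a diazo compound to an alkyne.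

From the structures alone, the forecaster reasoned that the alkyne was essentially unactivated. The forecaster thought the methylene spacer would keep the furan ring from perturbing it much. It expected the methyl group on C4 to help a little and to add a small cost at the new stereocentre. The forecaster expected a barrier somewhat above the simplest parent case. It reasoned that trading the alkyne pi bond and the diazo group for two sigma bonds should give a large drive towards the product. The forecaster expected electronic energies without thermal corrections to exaggerate that drive.

Your question needs a convention first: here the level is ωB97M-V/def2-TZVP//B3LYP-D3(BJ)/def2-SVP in the gas phase, energies are told in electronic energy and a barrier is measured from the separated molecules, save where something else is named. The calculation finds a barrier that comes to 14.1 kcal/mol in electronic energy above the separated molecules at ωB97M-V/def2-TZVP//B3LYP-D3(BJ)/def2-SVP in the gas phase. The blind forecast of 23.0 kcal/mol for the barrier in electronic energy above the separated molecules at ωB97M-V/def2-TZVP//B3LYP-D3(BJ)/def2-SVP in the gas phase lies 8.9 kcal/mol over the calculated value.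

Now take the kinds of energy one at a time. Next on the ladder stands a barrier that comes to 15.1 kcal/mol in electronic energy with zero-point energy above the separated molecules at ωB97M-V/def2-TZVP//B3LYP-D3(BJ)/def2-SVP in the gas phase. Enthalpy brings a barrier that comes to 14.6 kcal/mol in enthalpy above the separated molecules at ωB97M-V/def2-TZVP//B3LYP-D3(BJ)/def2-SVP in the gas phase. The free energy of activation is the free-energy difference between the saddle point and its starting point, the quantity that enters a rate constant. The harmonic treatment gives a barrier that comes to 27.2 kcal/mol in free energy (harmonic, 1 atm) above the separated molecules at ωB97M-V/def2-TZVP//B3LYP-D3(BJ)/def2-SVP in the gas phase. Treating the low modes after Grimme gives a barrier that comes to 28.0 kcal/mol in free energy (low modes after Grimme, 1 atm) above the separated molecules at ωB97M-V/def2-TZVP//B3LYP-D3(BJ)/def2-SVP in the gas phase. At the other standard state, the harmonic treatment shows a barrier that comes to 25.3 kcal/mol in free energy (harmonic, 1 M) above the separated molecules at ωB97M-V/def2-TZVP//B3LYP-D3(BJ)/def2-SVP in the gas phase. The low-mode treatment there shows a barrier that comes to 26.1 kcal/mol in free energy (low modes after Grimme, 1 M) above the separated molecules at ωB97M-V/def2-TZVP//B3LYP-D3(BJ)/def2-SVP in the gas phase.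

Now hold the geometries fixed and change the level: one set of structures, the saddle point and the minima on both sides as optimised at B3LYP-D3(BJ)/def2-SVP, gives a barrier in electronic energy above the separated molecules in the gas phase of 10.9 kcal/mol at B3LYP-D3(BJ)/def2-SVP, 14.9 kcal/mol at B3LYP/6-31G(d), 11.7 kcal/mol at PBE0-D3(BJ)/def2-TZVP, 16.0 kcal/mol at ωB97X-D/def2-TZVP and 14.1 kcal/mol at ωB97M-V/def2-TZVP. Each of the other levels can then be set against the geometry's own. First, in electronic energy in the gas phase, the change from B3LYP-D3(BJ)/def2-SVP to B3LYP/6-31G(d)//B3LYP-D3(BJ)/def2-SVP raises the barrier, counted from the separated molecules, by 4.0 kcal/mol. Next, in electronic energy in the gas phase, the change from B3LYP-D3(BJ)/def2-SVP to PBE0-D3(BJ)/def2-TZVP//B3LYP-D3(BJ)/def2-SVP moves the barrier, counted from the separated molecules, by 0.8 kcal/mol: the two values count as about the same. Finally, in electronic energy in the gas phase, the change from B3LYP-D3(BJ)/def2-SVP to ωB97X-D/def2-TZVP//B3LYP-D3(BJ)/def2-SVP raises the barrier, counted from the separated molecules, by 5.1 kcal/mol.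

Where does the step lead? The path ends with a -51.3 kcal/mol reaction energy in electronic energy between the minima at the two ends of the path at B3LYP-D3(BJ)/def2-SVP in the gas phase. The same path shows a -55.7 kcal/mol reaction energy in electronic energy between the minima at the two ends of the path at ωB97M-V/def2-TZVP//B3LYP-D3(BJ)/def2-SVP in the gas phase. The step also has a -60.9 kcal/mol reaction energy in electronic energy between the separate, relaxed molecules of the two sides at ωB97M-V/def2-TZVP//B3LYP-D3(BJ)/def2-SVP in the gas phase. The blind forecast of -55.0 kcal/mol for the reaction energy in electronic energy between the separate, relaxed molecules of the two sides at ωB97M-V/def2-TZVP//B3LYP-D3(BJ)/def2-SVP in the gas phase lies 5.9 kcal/mol over the calculated value.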